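`CC(C)(C)[CH:5]=[N+:3]=[N-:1].c1cc([C:2]#[CH:7])ccn1`

We need two new bonds, C5-C7 and N1-C2, and the board shows where they go: `CC(C)(C)[CH:5]=[N+:3]=[N-:1].c1cc([C:2]#[CH:7])ccn1>>CC(C)(C)[C@@H:5]1[N:3]=[N:1][C:2](c2ccncc2)=[CH:7]1`. No bond is drawn as breaking outright. C5-N3 drops to a single bond, C7-C2 drops to a double bond, and C5, N3, N1, C2 and C7 close into a ring of five atoms. That is the tert-butyl member. The phenyl member is drawn alike, apart from one group: `c1ccc([CH:5]=[N+:3]=[N-:1])cc1.c1cc([C:2]#[CH:7])ccn1>>c1ccc([C@@H:5]2[N:3]=[N:1][C:2](c3ccncc3)=[CH:7]2)cc1`.

The alkyne `C#Cc1ccncc1` is the same in both, and the group on C5 is the one change. C5 gains a bond in this step, and the tert-butyl or phenyl group stands directly on it. What does swapping one group for the other do to the barrier? What happens at the transition state to the new bond on C5, and what happens to the new bond at the far end of the chain? How far has each bond come, and where does each member end?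

The setting, unless another is named: electronic energy, ωB97M-V/def2-TZVP//B3LYP-D3(BJ)/def2-SVP, the gas phase, with a barrier measured from the separated molecules. For the barrier itself, from the phenyl member to the tert-butyl member the barrier in electronic energy above the separated molecules at ωB97M-V/def2-TZVP//B3LYP-D3(BJ)/def2-SVP in the gas phase goes down by 2.9 kcal/mol, from 14.9 kcal/mol to 12.0 kcal/mol.

Now we look at the two saddle points, one bond at a time. For how far each bond has come, the bond orders are of Wiberg's kind, in the IAO basis, at B3LYP-D3(BJ)/def2-SVP.

The group stands on C5. The bond to ask about now is C5-C7, where C5 meets the terminal carbon C7 of the alkyne. What length does the calculation find for it in each member? C5-C7 at the transition state of the phenyl member, 2.14 Å, is shorter than that bond at the transition state of the tert-butyl member, 2.18 Å.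

N1 stands at the other end of the C5-N3-N1 chain, and it bonds to C2, the alkyne carbon that carries the pyridine ring. Then we turn to N1-C2 in the two optimised structures. N1-C2 at the transition state of the phenyl member, 2.44 Å, is shorter than that bond at the transition state of the tert-butyl member, 2.51 Å.

Which of the two new bonds has come further in each member? C5-C7 is further along than N1-C2 at the transition state of the phenyl member, and at the transition state of the tert-butyl member, N1-C2 is less advanced than C5-C7. Where on the path do these saddle points stand? The transition state is early in both members. And how evenly do the two forming bonds share the change? The two members are about the same in the mean share of their change in bond order that the two forming bonds have made and the synchronicity, all at the transition state.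

The path ends at the five-membered rings of the two products, `CC(C)(C)[C@H]1C=C(c2ccncc2)N=N1` and `C1=C(c2ccncc2)N=N[C@H]1c1ccccc1`. In the calculation, the reaction energy in electronic energy between the separate, relaxed molecules of the two sides at ωB97M-V/def2-TZVP//B3LYP-D3(BJ)/def2-SVP in the gas phase for the phenyl member, -54.0 kcal/mol, is higher than that for the tert-butyl member, -60.7 kcal/mol. The calculation also has a second pair of barriers, and in it the barrier in electronic energy above the separated molecules at B3LYP-D3(BJ)/def2-SVP in the gas phase for the phenyl member, 11.4 kcal/mol, is higher than that for the tert-butyl member, 8.0 kcal/mol.

Does the barrier go along with the N1-C2 distance at the transition state?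

In this pair the lower barrier in electronic energy above the separated molecules at ωB97M-V/def2-TZVP//B3LYP-D3(BJ)/def2-SVP in the gas phase goes with the longer N1-C2 distance at the transition state.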